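Start with what is drawn. `Cc1ccc(C(=O)[SiH3])cc1` has a silyl group and a 4-methylphenyl ring on one carbonyl carbon, and `O=C([SiH3])c1cccc([N+](=O)[O-])c1` has the same silyl group and carbonyl with a 3-nitrophenyl ring in that place. The labelled reaction of the methyl compound is `Cc1ccc([C:6](=[O:3])[SiH3:1])cc1>>Cc1ccc([C:6][O:3][SiH3:1])cc1`, and the nitro compound is labelled the same way. Si1 sits on C6, and O3 is double-bonded to C6. Si1 moves across: Si1-O3 forms, Si1-C6 breaks and C6-O3 drops to a single bond. C6 is left with only the ring and the oxygen. The one change is the group on C6, an atom that gives up its bond to silicon. The methyl and the nitro groups themselves sit further off, out on the ring, para in one member and meta in the other.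

The forecaster pictured silicon bridging C6 and O3 at the transition state. It reasoned that an empty orbital would develop on C6 and that the ring could donate into it. The forecaster thought the para methyl group would help a little. It reasoned that the meta nitro group would pull density out of the ring and make it a poorer donor. The forecaster expected the methyl member to have the lower barrier, and it guessed a figure for the gap between the two.

The level is ωB97M-V/def2-TZVP//B3LYP-D3(BJ)/def2-SVP in the gas phase and the energies are given in electronic energy, unless something else is named; a barrier is counted from the reactant at its lowest located minimum. The blind forecast that the 4-methylphenyl member would have the lower barrier holds: the barrier in electronic energy above the reactant at its lowest located minimum at ωB97M-V/def2-TZVP//B3LYP-D3(BJ)/def2-SVP in the gas phase for the 3-nitrophenyl member, 29.4 kcal/mol, is higher than that for the 4-methylphenyl member, 27.9 kcal/mol. As for the size of the gap, the blind forecast of 1.5 kcal/mol for the gap by which the 4-methylphenyl member would lie below the other, both barriers taken in electronic energy above the reactant at its lowest located minimum at ωB97M-V/def2-TZVP//B3LYP-D3(BJ)/def2-SVP in the gas phase, came out exactly right, which counts as a hit. Read from one member to the other, the barrier in electronic energy above the reactant at its lowest located minimum at ωB97M-V/def2-TZVP//B3LYP-D3(BJ)/def2-SVP in the gas phase of the 4-methylphenyl member lies 1.5 kcal/mol below that of the 3-nitrophenyl member.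

Now to the transition states. The ring stands on C6, the carbon end of Si1-C6. At the oxygen, the bond to ask about is Si1-O3. Bond orders are Wiberg bond orders in the IAO basis, at B3LYP-D3(BJ)/def2-SVP. In the calculation, Si1-O3 stands at 67% of its change in bond order at the transition state of the 4-methylphenyl member, and Si1-O3 stands at 62% of its change in bond order at the transition state of the 3-nitrophenyl member. Turning back to C6 and to the two bonds taken as a pair, the two members are about the same in the mean share of their change in bond order that the two forming and breaking bonds have made, the share of its change in bond order that Si1-C6 has made and the synchronicity, all at the transition state. The transition state is central in both members. Where the step ends, the reaction energy in electronic energy between the separate, relaxed molecules of the two sides at ωB97M-V/def2-TZVP//B3LYP-D3(BJ)/def2-SVP in the gas phase for the 3-nitrophenyl member, 26.4 kcal/mol, and that for the 4-methylphenyl member, 26.0 kcal/mol, are about the same. Finally, for the method behind the geometries, the barrier in electronic energy above the reactant at its lowest located minimum at B3LYP-D3(BJ)/def2-SVP in the gas phase for the 4-methylphenyl member, 34.6 kcal/mol, is lower than that for the 3-nitrophenyl member, 36.3 kcal/mol.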